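What margin do I keep on the barrier of a further step like this one?

The ring of atoms in which the bonds change is where we begin, and the reaction as drawn holds it: `C[C:5](=O)[C@@H:4](C)[N:3]=[C:7]=O>>C[C:5](=O)[N:3]1[C:7](=O)[C@@H:4]1C`. A class here gathers steps in which the same bonds change; in this step a carbon-carbon bond forms, a carbon-nitrogen bond forms, a carbon-carbon bond breaks and a carbon-nitrogen double bond becomes a single bond; its fellow members are steps that start from one molecule, from a public data set, recomputed here. For the class it counts which bonds change and which of them share an atom, nothing else in the molecule; no member has more than 10 non-hydrogen atoms.

At the saddle point the reacting atoms C4, C5, N3 and C7 form a ring of four atoms. The reactant is a single open-chain isocyanate. C4 is its stereocentre: it carries a hydrogen and a methyl group, and it is bonded to both C5 and N3. C5 is a ketone carbon with a methyl group and a double-bonded oxygen. N3 is the nitrogen of the isocyanate group, double-bonded to C7, and C7 has a double-bonded oxygen as its other partner. In the step C4-C5 breaks and C5-N3 forms: the ketone carbon, with its methyl group and oxygen, changes its partner from C4 to N3. C4-C7 forms, and N3-C7 drops to a single bond. The product holds a new ring of three atoms, N3, C7 and C4, with C7 a carbonyl carbon inside the ring. N3 now bears an acetyl group built on C5, and C4 bears its hydrogen and its methyl group as well as the two ring bonds.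

B3LYP-D3(BJ)/def2-SVP, gas phase, for energies, geometries and harmonic frequencies alike; in this class one molecule passes through the saddle point, and both barriers count from the minimum at the reactant end of the path. No vibration is ever at rest; what all of them keep at absolute zero is the zero-point energy, and its change enters the barrier. This step has an electronic barrier of 80.7 kcal/mol; with zero-point energy it stands at 78.6 kcal/mol: a correction of -2.1 kcal/mol. Over 99 counted steps of the class: a median correction of -2.4 kcal/mol, -3.3 kcal/mol to -1.5 kcal/mol for four in five; this step's correction lies inside that range. An estimate for a further step of the class: its electronic barrier with 2.4 kcal/mol taken off, give or take 0.9 kcal/mol; at least four counted steps in five bear that out. Applied here the rule yields 78.3 kcal/mol, the calculation 78.6 kcal/mol; that leaves 0.3 kcal/mol, which is inside the margin.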